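Can you walk me through how the ring in `C[C:2]#[N+:7][S-:6].FC(F)(F)[C:3]#[CH:9]>>C[c:2]1[n:7][s:6][cH:9][c:3]1C(F)(F)F` comes about?

Start with the bonds that have to be made: C2-C3 and S6-C9. Those two bonds form, and no bond breaks in this step. Two further bonds are involved: C2-N7 and C3-C9 are both drawn triple on the left, and on the right both stand inside the ring. As drawn, from left to right, this step is a 1,3-dipolar cycloaddition of a nitrile sulfide to an alkyne.

Now look at each partner in turn. In `C[C:2]#[N+:7][S-:6]` the three atoms C2, N7 and S6 stand in a row, with a formal plus charge on N7, a formal minus charge on S6 and the methyl group on C2. In `FC(F)(F)[C:3]#[CH:9]` the triple bond joins C3, which bears the trifluoromethyl group, to C9, which bears the hydrogen. The ends of the row meet the two alkyne carbons: C2 goes to C3, and S6 goes to C9. The drawn product has a five-membered ring and no formal charges. Around that ring run C2, N7, S6, C9 and C3, so the methyl group and the trifluoromethyl group stand on neighbouring ring atoms.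

That much comes from the drawing alone. Three questions remain open. Where on the path does the transition state lie? How high is the barrier? Do C2-C3 and S6-C9 change together, or one after the other?

Two conventions come before any number. The level is B3LYP-D3(BJ)/def2-SVP in the gas phase and the energies are given in electronic energy, unless something else is named; a barrier is counted from the complex of the two partners. By bond order is meant the Wiberg bond order in the IAO basis, by charge the IAO charge.

Keep your eye on two pairs of atoms from here on: C2 with C3, and S6 with C9. In the calculation, 1% into the stretch of the path in which the bonds change, the electronic energy at B3LYP-D3(BJ)/def2-SVP in the gas phase stands at 6.1 kcal/mol above the complex of the two partners; C2-C3 is 2.77 Å long (bond order 0.05), S6-C9 is 2.86 Å long (0.10).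

Now go to the top of the climb. On the computed path, the transition state lies at 25% of the stretch of the path in which the bonds change. Judged by how far the bond changes have come, the transition state is early. The climb comes out as a barrier in electronic energy above the complex of the two partners at B3LYP-D3(BJ)/def2-SVP in the gas phase that comes to 9.6 kcal/mol. Beside it stands a barrier in electronic energy above the complex of the two partners at ωB97M-V/def2-TZVP//B3LYP-D3(BJ)/def2-SVP in the gas phase that comes to 12.1 kcal/mol.

Back to the two new bonds: when does each reach the middle of its change? C2-C3 reaches half of its change at 50% of the stretch of the path in which the bonds change, and S6-C9 reaches half of its change at 51% of that stretch. Does the path pause anywhere at an intermediate? The path runs in one stage.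

The next stop takes us back to the same two pairs of atoms, C2 with C3 and S6 with C9. On the computed path, 73% into the stretch of the path in which the bonds change, the electronic energy at B3LYP-D3(BJ)/def2-SVP in the gas phase stands at 34.6 kcal/mol below the complex of the two partners; C2-C3 is 1.66 Å long (bond order 0.96), S6-C9 is 2.20 Å long (0.91). The point at 73% of that stretch is not the path's end: its energy stands 44.8 kcal/mol above the minimum at the product end of the path. The computed step has a reaction energy of -79.4 kcal/mol in electronic energy between the minima at the two ends of the path at B3LYP-D3(BJ)/def2-SVP in the gas phase.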